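Exam question: for the step `CO[C@@H]1[C@@H](C#N)[C@@H:7]2[CH:9]=[CH:3][C@H:6]1[N:4]=[N:8]2>>CO[C@@H]1[C@@H](C#N)[CH:7]=[CH:9][CH:3]=[CH:6]1.[N:4]#[N:8]`, how do the bonds change along the path, and how high is the barrier?

Two bonds have to break, C6-N4 and N8-C7, and no pair of atoms that stands apart in the reactant has to be joined. The other changes in the drawing lie between atoms that stay bonded: C6-C3 and C7-C9 rise to double bonds, C9-C3 drops to a single bond, and N4-N8 rises to a triple bond. As drawn, from left to right, this step is a retro-Diels-Alder loss of dinitrogen from the bridged adduct of an azine and an alkene or allene.

The reactant `CO[C@@H]1[C@@H](C#N)[C@@H:7]2[CH:9]=[CH:3][C@H:6]1[N:4]=[N:8]2` holds a six-membered carbon ring with a methoxy group and a cyano group on neighbouring carbons. The carbon with the methoxy group is bonded to C6, and the carbon with the cyano group is bonded to C7. C6 and C7 are the bridgeheads. N4 and N8 form one bridge between them, C3 and C9 form another, and each of these two bridges holds a double bond. The pair of substituted carbons forms the third bridge, and both carbons keep their groups in this step. The products as drawn are `CO[C@H]1[CH:6]=[CH:3][CH:9]=[CH:7][C@@H]1C#N`, in which C7-C9 and C6-C3 are the double bonds, and `[N:4]#[N:8]`, which holds N4 and N8.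

What follows is electronic energy at B3LYP-D3(BJ)/def2-SVP in the gas phase, with each barrier counted from the minimum at the reactant end of the path, wherever nothing else is named. Bond orders are Wiberg bond orders in the IAO basis and charges are IAO charges.

The atoms to watch are C6 and C7, the two carbons that carry the nitrogen bridge. Where does the transition state lie? The transition state lies at 24% of the stretch of the path in which the bonds change. The bonds to read at that point are C6-N4 and N8-C7: at 24% of the stretch of the path in which the bonds change, the electronic energy at B3LYP-D3(BJ)/def2-SVP in the gas phase is 6.3 kcal/mol above the minimum at the reactant end of the path, with C6-N4 at 1.81 Å (bond order 0.60), N8-C7 at 1.82 Å (0.59). How high is the barrier? The calculation gives the step a 6.3 kcal/mol barrier in electronic energy above the minimum at the reactant end of the path at B3LYP-D3(BJ)/def2-SVP in the gas phase. Beside it stands a 9.5 kcal/mol barrier in electronic energy above the minimum at the reactant end of the path at ωB97M-V/def2-TZVP//B3LYP-D3(BJ)/def2-SVP in the gas phase.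

How far have the bond changes come at the transition state? Judged by how far the bond changes have come at the transition state, 36% on average (under 40% early, over 60% late), the transition state is early; the per cent of the stretch says where it lies on the way, which is another measure. Which of C6-N4 and N8-C7 stands further along there? At the transition state, N8-C7 and C6-N4 are about equally far along. And over the whole stretch, do C6-N4 and N8-C7 change together or one after the other? Along the path N8-C7 and C6-N4 change together. C6-N4 reaches half of its change at 34% of the stretch of the path in which the bonds change, and N8-C7 reaches half of its change at 33% of that stretch. The path has a single stage.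

Then C6-N4 and N8-C7 once more: at 96% of the stretch of the path in which the bonds change, the electronic energy at B3LYP-D3(BJ)/def2-SVP in the gas phase is 24.2 kcal/mol below the minimum at the reactant end of the path, with C6-N4 at 2.50 Å (bond order 0.05), N8-C7 at 2.55 Å (0.05). From the point at 96% of that stretch the energy has 13.3 kcal/mol yet to fall to the minimum at the product end of the path. The step has a reaction energy that comes to -37.5 kcal/mol in electronic energy between the minima at the two ends of the path at B3LYP-D3(BJ)/def2-SVP in the gas phase.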